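Two ring bonds have to break in `C/C(C(=O)N(C)C)=[C:4]1/[CH2:1][C:7](=O)[O:2]1>>CC(C(=O)N(C)C)=[C:4]=[CH2:1].O=[C:7]=[O:2]`: C1-C7 and O2-C4. Between atoms that are already joined, C1-C4 rises to a double bond and C7-O2 rises to a double bond. The reactant is drawn with a four-membered ring that holds one oxygen atom, and that ring carries an exocyclic double bond to a carbon bearing a methyl group and the dimethylamide group. As drawn, from left to right, this step is a loss of carbon dioxide from a 4-alkylidene beta-lactone to an allene.

How high is the saddle point that lies between these two ends? And what is meant by "the barrier" when one saddle point can be quoted in several kinds of energy and at several levels? What follows is electronic energy at ωB97M-V/def2-TZVP on geometries from B3LYP-D3(BJ)/def2-SVP in the gas phase wherever nothing else is named, with each barrier counted from the reactant at its lowest located minimum. On that footing, the saddle point of this step carries a barrier of 50.3 kcal/mol in electronic energy above the reactant at its lowest located minimum at ωB97M-V/def2-TZVP//B3LYP-D3(BJ)/def2-SVP in the gas phase.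

From this bare number a ladder of kinds of energy starts, and its opening rung comes next. The step then shows a barrier of 47.3 kcal/mol in electronic energy with zero-point energy above the reactant at its lowest located minimum at ωB97M-V/def2-TZVP//B3LYP-D3(BJ)/def2-SVP in the gas phase. Enthalpy is the next rung. Here the same saddle point has a barrier of 47.9 kcal/mol in enthalpy above the reactant at its lowest located minimum at ωB97M-V/def2-TZVP//B3LYP-D3(BJ)/def2-SVP in the gas phase. Free energy comes next, in its harmonic form. The step now carries a barrier of 46.1 kcal/mol in free energy (harmonic, 1 atm) above the reactant at its lowest located minimum at ωB97M-V/def2-TZVP//B3LYP-D3(BJ)/def2-SVP in the gas phase. The low modes can be handled in another way, and the step then has a barrier of 46.6 kcal/mol in free energy (low modes after Grimme, 1 atm) above the reactant at its lowest located minimum at ωB97M-V/def2-TZVP//B3LYP-D3(BJ)/def2-SVP in the gas phase. The standard state of a free energy for a dissolved species is the fixed reference concentration at which that species is taken to be present. With that reference in place, the harmonic treatment gives a barrier of 46.1 kcal/mol in free energy (harmonic, 1 M) above the reactant at its lowest located minimum at ωB97M-V/def2-TZVP//B3LYP-D3(BJ)/def2-SVP in the gas phase. The treatment of the low modes gives a barrier of 46.6 kcal/mol in free energy (low modes after Grimme, 1 M) above the reactant at its lowest located minimum at ωB97M-V/def2-TZVP//B3LYP-D3(BJ)/def2-SVP in the gas phase.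

The geometries can stay as they are while the method is exchanged. On the geometries optimised at B3LYP-D3(BJ)/def2-SVP, the saddle point's and those of the minima on both sides, the barrier in electronic energy above the reactant at its lowest located minimum in the gas phase comes to 45.6 kcal/mol at B3LYP-D3(BJ)/def2-SVP, 41.8 kcal/mol at B3LYP-D3(BJ)/def2-TZVP, 50.2 kcal/mol at M06-2X/6-311+G(d,p), 48.0 kcal/mol at PBE0-D3(BJ)/def2-TZVP and 50.3 kcal/mol at ωB97M-V/def2-TZVP. Each of these levels can then be read against the one that made the geometries. The opening comparison stays with one functional: in electronic energy in the gas phase, the change from B3LYP-D3(BJ)/def2-SVP to B3LYP-D3(BJ)/def2-TZVP//B3LYP-D3(BJ)/def2-SVP lowers the barrier, counted from the reactant at its lowest located minimum, by 3.8 kcal/mol. With a change of both functional and basis set, in electronic energy in the gas phase, the change from B3LYP-D3(BJ)/def2-SVP to M06-2X/6-311+G(d,p)//B3LYP-D3(BJ)/def2-SVP raises the barrier, counted from the reactant at its lowest located minimum, by 4.6 kcal/mol. In a third comparison, in electronic energy in the gas phase, the change from B3LYP-D3(BJ)/def2-SVP to PBE0-D3(BJ)/def2-TZVP//B3LYP-D3(BJ)/def2-SVP raises the barrier, counted from the reactant at its lowest located minimum, by 2.4 kcal/mol.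

What remains is where the step leads, to `C=C=C(C)C(=O)N(C)C` and `O=C=O`. The step shows a reaction energy in electronic energy between the minima at the two ends of the path at B3LYP-D3(BJ)/def2-SVP in the gas phase that comes to -3.1 kcal/mol. It also shows a reaction energy in electronic energy between the minima at the two ends of the path at ωB97M-V/def2-TZVP//B3LYP-D3(BJ)/def2-SVP in the gas phase that comes to -0.9 kcal/mol.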